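What happens in `CC/[C:2]([CH+][CH:4]=[CH2:8])=[CH:7]\C>>CC[C:2]1=C[CH+:4][CH2:8][C@@H:7]1C`, and how far does its barrier depend on the kind of calculation?

Let us begin with the groups on the reacting atoms, as drawn. C2 carries an ethyl group. C7, joined to C2 by a double bond, carries a methyl group and one hydrogen. C8 is a bare methylene end, joined to C4 by a second double bond, and C4 carries one hydrogen. Between C2 and C4 stands one unlabelled carbon with one hydrogen, and the formal positive charge of the cation `[CH2:8]=[CH:4][CH+]/[C:2](=[CH:7]/C)CC` is drawn on that carbon. Read along the chain, the five carbons run C7, C2, the unlabelled carbon, C4, C8, with the methyl group on the atom at one end and the methylene at the other.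

As drawn, from left to right, this step is a 4 pi electrocyclic ring closure of a pentadienyl cation.

Now the bonds. The two ends of the chain meet: C8-C7 forms, and it is the one new bond of the step. C8-C4 drops to a single bond. C2-C7 drops to a single bond. No bond breaks outright.

The product `CC[C:2]1=C[CH+:4][CH2:8][C@@H:7]1C` holds a new five-membered ring, made of C2, the unlabelled carbon, C4, C8 and C7. C7 now bears its methyl group and one hydrogen, and it is a stereocentre, drawn with a definite configuration. C8 is a ring methylene. C2 still bears the ethyl group and now has its double bond to the unlabelled carbon, and the formal positive charge is drawn on C4.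

On geometries from B3LYP-D3(BJ)/def2-SVP throughout: electronic energies in the gas phase, with barriers from the reactant at its lowest located minimum. -1.3 kcal/mol: by so much this step's barrier moves from M06-2X/def2-TZVP, 10.3 kcal/mol, to ωB97M-V/def2-TZVP, 9.0 kcal/mol. Eight of ten of the 87 steps of its class computed alike show a move between -1.7 kcal/mol and -0.7 kcal/mol, with a median of -1.2 kcal/mol: this step lies inside that span. In eight of ten or more of these steps the class's median, added to the barrier at M06-2X/def2-TZVP, gave the barrier at ωB97M-V/def2-TZVP to within 0.5 kcal/mol: on a next step of the class computed alike allow for that much. This step's own sum, 9.1 kcal/mol, misses its barrier at ωB97M-V/def2-TZVP by 0.1 kcal/mol: within the allowance; without the median added the miss is 1.3 kcal/mol; this step is itself among the 87 steps counted.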